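`[cH:7]1c(nc(N)[c:10]([C:5]#N)[c:2]1-[c:9]1[cH:3]ccc[c:1]1[O:8]C)-c1cccc(c1)NS(=O)(C)=O`

A: The core is a pyridine ring. Its carbons carry an amino group, a cyano group and further rings: a methoxybenzene ring joined through the single bond C9-C2, and a phenyl ring with a methanesulfonylamino group, joined at the carbon beside the ring nitrogen.

B: Here is the drawing: `[cH:7]1c(nc(N)[c:10]([C:5]#N)[c:2]1-[c:9]1[cH:3]ccc[c:1]1[O:8]C)-c1cccc(c1)NS(=O)(C)=O`

B: The moving part is C9-C2, with the methoxybenzene ring swinging on it and the pyridine ring as our frame of reference?

A: No bond forms or breaks: this is the passage of two joined aromatic rings through one plane.

B: What stands on either side of that bond?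

A: Next to the axis, C1 bears a methoxy group, C3 bears a hydrogen, C10 bears a cyano group and C7 bears a hydrogen. The methanesulfonylamino ring sits on the carbon past C7, and the amino group sits on the carbon past C10, beside the ring nitrogen.

B: Each ring offers a hydrogen on one flank and a substituent on the other. How far does the ring turn on this path, and which atoms come face to face along the way?

A: Both energies and geometries come from a neural network potential named OrbMol v2. Start with the alignment of the flanking carbons. In the flat form C1 lines up with C7, and C3 with C10.

B: Then does the methoxy oxygen O8 meet H7 on C7, while H3 on C3 meets the cyano carbon C5?

A: At the transition state the twist of one ring against the other comes to 1°; it is about 55° in the form it leaves and about 55° in the form it reaches. At the saddle point, where C1 meets C7, O8···H7 is down to 1.95 Å. Where C3 passes C10, the nearest approach is H3···C5 at 2.06 Å.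

B: What happens to the axis itself, and to the angle at C9?

A: C9-C2 stands at 1.50 Å at the saddle, against 1.48 Å in the form it leaves and 1.48 Å in the form it reaches. The angle C1-C9-C2 moves from 121° in the form it leaves to 124° in the transition structure and to 121° in the form it reaches.

B: Which level of theory stands behind these figures?

A: The potential aims to copy ωB97M-V with def2-TZVPD.

B: What does the passage cost?

A: Barriers count from the starting form, in gas-phase electronic energy, except where stated. The passage takes an 8.9 kcal/mol barrier in electronic energy, paired with a free energy barrier of 10.0 kcal/mol at 298 K (Grimme's treatment of low modes).

A: The path began from one initial conformer.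

B: How do the two ends of the path compare?

A: The end lies at 0.2 kcal/mol in electronic energy against the start, which counts as level. In free energy at 298 K, end minus start is 0.1 kcal/mol.

B: Does this cover the full circuit of the methoxybenzene ring around C9-C2?

A: Only this passage was computed, not the one that brings C1 past C10.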